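Let us begin with what the forecaster has in front of it: the drawn structures, the bonds that change, the level, the medium and the question, and no number of the calculation at all. We put the reaction on the board: `CC(=O)N(C)[c:11]1c[c:4]([O:6][CH2:1][CH:3]=[CH2:9])[cH:5][cH:2][cH:10]1>>CC(=O)N(C)[C:11]1=C[C:4](=[O:6])[C@H:5]([CH2:9][CH:3]=[CH2:1])[CH:2]=[CH:10]1`. The step drawn here, read from left to right, is a Claisen-type [3,3]-sigmatropic rearrangement of an allyl vinyl or allyl aryl ether, sulfide or amine.

Let us read the left side slowly. The six-membered ring carries O6 on C4, and O6 holds an allyl chain: O6-C1, then C1-C3, then the double bond C3-C9. C5 is the ring neighbour of C4 and bears a hydrogen. C11 bears the nitrogen, with its methyl and acetyl groups. On the right side, C5-C9 is a new bond and O6-C1 is lost. C4-O6 rises to a double bond, C1-C3 rises to a double bond and C3-C9 drops to a single bond.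

Now we follow the forecaster. The forecaster reasoned that the ring should pay an energy price on becoming a ketone. It reasoned that the concerted reorganisation of the bonds and the chair geometry should keep that price in check. The forecaster judged that the nitrogen group on C11 should matter little at C5, since the acetyl group should tie up the lone pair. The forecaster concluded that these effects should fix the height of the barrier.

For the geometry, the forecaster expected the carbon-oxygen bond to break ahead of the forming carbon-carbon bond. The forecaster reasoned that breaking toward a phenoxy-like fragment should be easier than building a bond to a ring carbon. So O6-C1 should already be stretched at the saddle point, while C5-C9 should still be long. The forecaster concluded that the transition state should be central, since the product should lie above the reactant and the forming bond should still be incomplete.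

Now we turn to the calculation, and we fix our convention on the board. Unless something else is named, barriers are counted from the reactant at its lowest located minimum and given in electronic energy, in the gas phase, at ωB97M-V/def2-TZVP//B3LYP-D3(BJ)/def2-SVP. We take the two ends of the path to begin with, and the calculation gives the step a reaction energy of 8.3 kcal/mol at ωB97M-V/def2-TZVP//B3LYP-D3(BJ)/def2-SVP in the gas phase, in electronic energy, between the reactant and the product, each at its lowest located minimum. The climb to the saddle point is our next question. On the geometries optimised at B3LYP-D3(BJ)/def2-SVP, the saddle point's and those of the minima on both sides, the barrier in electronic energy above the reactant at its lowest located minimum in the gas phase comes to 35.3 kcal/mol at B3LYP-D3(BJ)/def2-SVP, 36.6 kcal/mol at B3LYP/6-31G(d), 33.1 kcal/mol at B3LYP-D3(BJ)/def2-TZVP, 36.4 kcal/mol at PBE0-D3(BJ)/def2-TZVP and 41.0 kcal/mol at ωB97M-V/def2-TZVP. The blind forecast of 32.0 kcal/mol for the barrier in electronic energy above the reactant at its lowest located minimum at ωB97M-V/def2-TZVP//B3LYP-D3(BJ)/def2-SVP in the gas phase proved 9.0 kcal/mol too low.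

We can also ask what a continuum medium does to that climb. Going from the gas phase to a conductor-like polarizable continuum model of acetonitrile at B3LYP-D3(BJ)/def2-SVP, in electronic energy, lowers the barrier, counted from the reactant at its lowest located minimum, by 2.0 kcal/mol. Going from the gas phase to the SMD (solvation model based on density) continuum model of acetonitrile at B3LYP-D3(BJ)/def2-SVP, in electronic energy, lowers the barrier, counted from the reactant at its lowest located minimum, by 1.6 kcal/mol. Going from the gas phase to the SMD (solvation model based on density) continuum model of toluene at B3LYP-D3(BJ)/def2-SVP, in electronic energy, moves the barrier, counted from the reactant at its lowest located minimum, by 0.7 kcal/mol: the two values count as about the same.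

Let us look at the saddle point itself. Its shape is a chair: the six atoms of the ring in which the bonds form and break lie roughly as in the chair form of cyclohexane. We take the new bond from the product side. The path closes with C5-C9 at 1.56 Å at the product end of the path, and the optimised saddle point has C5-C9 at 2.20 Å at the transition state. The forecast of 2.25 Å for C5-C9 proved 0.05 Å too long, which counts as a hit.

The breaking bond gets the same treatment from the other side. The path opens with O6-C1 at 1.42 Å at the reactant end of the path, and the saddle point has O6-C1 at 2.11 Å at the transition state. The forecast of 2.00 Å for O6-C1 proved 0.11 Å too short, which counts as a hit.

Lengths alone leave us without a common scale, so we need one for all the bonds. The bond orders are of Wiberg's kind, in the IAO basis and the charges are IAO charges, at B3LYP-D3(BJ)/def2-SVP. The two bonds that form and break carry a C5-C9 bond order of 0.37 at the transition state and an O6-C1 bond order of 0.30. At the oxygen end, the same structure has a C4-O6 bond order of 1.44. Along the allyl chain we read a C1-C3 bond order of 1.51 and a C3-C9 bond order of 1.43. Around the ring we write down a C5-C4 bond order of 1.17, a C5-C2 bond order of 1.26 and a C2-C10 bond order of 1.59, and beside them goes a C10-C11 bond order of 1.23.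

The charges on the two atoms that part come in pairs along the path. The calculation places -0.33 e on O6 at the reactant end of the path beside -0.45 e on O6 at the transition state. At the other atom of that pair we find -0.04 e on C1 at the reactant end of the path beside -0.14 e on C1 at the transition state.

What remains is the course of the path. The path runs in one stage. On the sequence, along the path O6-C1 changes before C5-C9. We can put figures on that: C5-C9 has covered 39% of the way to its product bond order at the transition state, and O6-C1 has covered 68% of the way to its product bond order. The two forming and breaking bonds have made 54% of their change in bond order on average. The blind forecast that the transition state would be central holds: this is a central transition state.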